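Start with the drawing: `COc1cccc(-c2cc3[c:6]([C:8](=[O:5])[O-:9])[n:7][o:1][c:4]3cc2F)c1>>COc1cccc(-c2cc([C:6]#[N:7])[c:4]([O-:1])cc2F)c1.[C:8](=[O:5])=[O:9]`. The carboxylate carbon C8, with O5 and O9 on it, sits directly on C6 of the five-membered ring. In that ring C6 is bonded to N7, N7 to O1, and O1 to C4 of the benzene ring. As drawn, two bonds break, C8-C6 and N7-O1: C8 leaves as carbon dioxide, C6 and N7 become the cyano group, and O1 ends as the negatively charged oxygen on C4.

The other member is `CC(C)(C)Oc1cc2[c:6]([C:8](=[O:5])[O-:9])[n:7][o:1][c:4]2cc1F`, with the same core and the same fluorine. What changes is the group on the ring carbon beside the fluorine: 3-methoxyphenyl in one member, tert-butoxy in the other. That carbon is no reacting atom and is bonded to none. It stands opposite C4 across the benzene ring, and one further ring carbon lies between it and the ring-fusion carbon that holds C6.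

Open questions for a swap out there: what happens to the barrier, what do the two transition states look like, and where does each reaction end?

What follows is electronic energy at ωB97M-V/def2-TZVP on geometries from B3LYP-D3(BJ)/ma-def2-SVP (with p functions on hydrogen) in a conductor-like polarizable continuum model of acetonitrile, with each barrier counted from the reactant at its lowest located minimum, wherever nothing else is named; the geometries were optimised in that medium too. In the calculation, from the 3-methoxyphenyl member to the tert-butoxy member the barrier in electronic energy above the reactant at its lowest located minimum at ωB97M-V/def2-TZVP//B3LYP-D3(BJ)/ma-def2-SVP (with p functions on hydrogen) in a conductor-like polarizable continuum model of acetonitrile goes up by 1.1 kcal/mol, from 26.6 kcal/mol to 27.7 kcal/mol.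

Now the transition states. By bond order is meant the Wiberg bond order in the IAO basis, by charge the IAO charge, at B3LYP-D3(BJ)/ma-def2-SVP (with p functions on hydrogen). The bond to look at next is N7-O1, as O1 hangs on C4, the atom opposite the changed group. Then C8-C6, on the other side of the five-membered ring. How do the two bonds stand against each other in each member? At the transition state of the 3-methoxyphenyl member, C8-C6 is less advanced than N7-O1. For the second member, N7-O1 is further along than C8-C6 at the transition state of the tert-butoxy member.

And across the pair, for these bonds and the atoms on them? The two members are about the same in the share of its change in bond order that C8-C6 has made, the share of its change in bond order that N7-O1 has made, the charge on C8, the charge on C6, the charge on N7 and the charge on O1, all at the transition state.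

Where on the path does the saddle point stand? The transition state is central in both members.

Then the end of the step, with carbon dioxide gone and the cyano group in place. The reaction energy in electronic energy between the separate, relaxed molecules of the two sides at ωB97M-V/def2-TZVP//B3LYP-D3(BJ)/ma-def2-SVP (with p functions on hydrogen) in a conductor-like polarizable continuum model of acetonitrile for the tert-butoxy member, -23.7 kcal/mol, is higher than that for the 3-methoxyphenyl member, -25.6 kcal/mol.

Back at the barriers, the barrier in electronic energy above the reactant at its lowest located minimum at B3LYP-D3(BJ)/ma-def2-SVP (with p functions on hydrogen) in a conductor-like polarizable continuum model of acetonitrile for the tert-butoxy member, 20.1 kcal/mol, is higher than that for the 3-methoxyphenyl member, 18.9 kcal/mol.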